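`CC(C)[C:1](C)=[CH2:5].C[C:10](=[O:2])[O:4][OH:3]>>CC(C)[C@@:1]1(C)[CH2:5][O:3]1.C[C:10]([OH:2])=[O:4]`

`COC[C:1](C)=[CH2:5].C[C:10](=[O:2])[O:4][OH:3]>>COC[C@:1]1(C)[CH2:5][O:3]1.C[C:10]([OH:2])=[O:4]`

Taken from left to right as drawn, the one reaction is an epoxidation of an alkene by a peracid (the Prilezhaev reaction) and so is the other.

The single change between the two reactions is the group on C1: an isopropyl group in the isopropyl member, a methoxymethyl group in the methoxymethyl member. On the left-hand side of each stand an alkene, with a double bond between C1 and the terminal carbon C5, and the peracid, where C10 carries the carbonyl oxygen O2 and also O4, and O4 is bonded to O3, which bears H3. On the right-hand side of each stand an epoxide, a three-membered ring, and a carboxylic acid. The ring is closed by C1, C5 and O3; in the acid, C10 is doubly bonded to O4 and O2 bears the former H3. The right-hand side has three bonds that the left-hand side lacks: C5-O3, C1-O3 and H3-O2. Two bonds are gone: O3-H3 and O3-O4. C5-C1 drops to a single bond, C10-O2 drops to a single bond, and O4-C10 rises to a double bond. The changed group is bonded directly to C1 on both sides, an atom whose bonds change: an alkene carbon on the left, a ring carbon on the right. In the isopropyl member, the carbon attached to C1 bears two methyl groups. In the methoxymethyl member, the carbon attached to C1 is a methylene, and the ether oxygen stands one atom further off.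

The same structures, those optimised at B3LYP-D3(BJ)/def2-SVP, are used at both levels; which member has the lower, that is the more negative, reaction energy is said only for differences above 1.0 kcal/mol; right-hand side less left-hand side, taken between the separate, relaxed molecules of the two sides: that is either member's reaction energy; the reaction energies compared are electronic ones, for the gas phase.

At M06-2X/def2-TZVP the isopropyl member shows a reaction energy of -55.3 kcal/mol, the methoxymethyl member one of -54.2 kcal/mol; the isopropyl member's reaction energy is the lower of the two, by 1.1 kcal/mol.

The isopropyl member's reaction energy at ωB97M-V/def2-TZVP amounts to -52.1 kcal/mol, the methoxymethyl member's to -51.1 kcal/mol, 1.0 kcal/mol from each other: no lower member is named.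

Subtracting the isopropyl member's reaction energy from the methoxymethyl member's gives the energy of a formal exchange: the methoxymethyl member's reaction forwards, the isopropyl member's backwards.

Putting ωB97M-V/def2-TZVP in place of M06-2X/def2-TZVP shifts the isopropyl member's reaction energy by +3.2 kcal/mol and the methoxymethyl member's by +3.1 kcal/mol: the difference goes from +1.1 kcal/mol to +1.0 kcal/mol, a change of 0.1 kcal/mol.

The count for this class covers 570 pairs built from 412 reactions: the median sizes are 3.1 kcal/mol for the shift of a reaction energy and 0.1 kcal/mol for the change of a difference; in eight pairs out of ten the change stays at 0.4 kcal/mol or less; 315 pairs can be ranked at M06-2X/def2-TZVP, and at ωB97M-V/def2-TZVP the ranking is unchanged in 292, reversed in none and lost, as too close, in 23; that count includes this pair.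

For a pair of the class that was not counted, the difference at M06-2X/def2-TZVP is kept as the estimate at ωB97M-V/def2-TZVP, with 0.4 kcal/mol either way covering eight cases out of ten; in 292 of the 315 ranked pairs the lower member stays the same; the 0.1 kcal/mol of a difference compares with 3.1 kcal/mol for a reaction energy on its own: at least double; the counts compare one setting with the other and give no verdict on either level.

The rule, applied to this pair, misses by 0.1 kcal/mol, within the 0.4 kcal/mol allowed; the ranking that can be given at M06-2X/def2-TZVP, with the isopropyl member lower, is too close to call at ωB97M-V/def2-TZVP.

How often such an estimate holds was counted on some computed cases of the class; for further cases it may hold less often.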